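`C[C:4]1=[CH:2][CH:8]=[CH:6]C1.FC(F)(F)[CH:5]=[O:1]>>C[C@:4]12C[C@H:6]([CH:8]=[CH:2]1)[C@H:5](C(F)(F)F)[O:1]2`

`COC(=O)[C:4]1=[CH:2][CH:8]=[CH:6]C1.FC(F)(F)[CH:5]=[O:1]>>COC(=O)[C@@:4]12C[C@@H:6]([CH:8]=[CH:2]1)[C@@H:5](C(F)(F)F)[O:1]2`

As drawn, from left to right, either reaction is a hetero-Diels-Alder reaction of a diene with a heterodienophile.

The aldehyde stays the same in both reactions: trifluoroacetaldehyde, whose carbonyl carbon C5 carries a hydrogen and a trifluoromethyl group and is double-bonded to O1. The frame of the diene stays the same as well: a cyclopentadiene ring with the double bonds C2-C4 and C6-C8, linked by the single bond C8-C2, and with one methylene carbon closing the five-membered ring between C4 and C6. The ends of the diene are C4 and C6.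

In the methyl member and the methoxycarbonyl member alike, two bonds form: C6-C5, carbon to carbon, and C4-O1, carbon to oxygen. No bond breaks outright. C5-O1 drops to a single bond, C2-C4 and C6-C8 each drop to a single bond, and C8-C2 rises to a double bond.

The one change is the group on C4. The methyl member has a methyl group there; the methoxycarbonyl member has a methoxycarbonyl group, an ester attached through its carbonyl carbon. C4 is itself a reacting atom: it takes on the new bond to O1 and keeps its group.

Each product is a bridged bicycle. A six-membered ring runs through C4, O1, C5, C6, C8 and C2, and the methylene carbon spans C4 and C6 as a one-carbon bridge. The trifluoromethyl group stays on C5.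

The two barriers have one kind of zero: the separated molecules; a gap is called only where it is larger than 1.0 kcal/mol; both kinds of energy rest on the geometries computed at B3LYP-D3(BJ)/def2-SVP, and the harmonic frequencies are computed there too; every barrier below is computed at B3LYP-D3(BJ)/def2-SVP in the gas phase; for the free energies every molecule counts as an ideal gas at 1 atm and 298.15 K; two freely moving molecules have become one body at the saddle point, which trades translation and rotation for vibration, and the free energy counts this trade where the electronic energy does not.

The methyl member's barrier stands at 2.8 kcal/mol and the methoxycarbonyl member's at 9.5 kcal/mol in electronic energy; between the two lies a gap of 6.7 kcal/mol, the methyl member being the lower.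

For the methyl member the barrier in free energy is 18.6 kcal/mol, for the methoxycarbonyl member it is 25.4 kcal/mol; the methyl member's is the lower by 6.8 kcal/mol.

The barriers move by +15.8 kcal/mol for the methyl member and by +15.9 kcal/mol for the methoxycarbonyl member between electronic energy and free energy; the methoxycarbonyl member's barrier less the methyl member's makes a gap of +6.7 kcal/mol before the change and of +6.8 kcal/mol after, a move of 0.1 kcal/mol.

Among 509 counted pairs that 516 reactions of the class form, a gap moves by 0.4 kcal/mol in the median where a barrier moves by 15.2 kcal/mol (sizes alone), and by 0.7 kcal/mol or less in eight pairs of ten; the order that is called in electronic energy, in 357 pairs, stands in free energy in 325, is turned round in none and is too close to call in 32; this pair is one of those counted.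

Where a further pair of the class comes in, the gap in free energy is usually found within 0.7 kcal/mol of the gap in electronic energy; the barriers themselves move at least twice as far: 15.2 kcal/mol in the median against 0.4 kcal/mol; what is counted is how the change of the kind of energy carries through a pair, not the error of the harmonic treatment.

For this pair the gap's move is 0.1 kcal/mol: within the 0.7 kcal/mol of eight in ten; the pair's order holds: the methyl member has the lower barrier in electronic energy and in free energy.

How often such an estimate holds was counted on some computed cases of the class; for further cases it may hold less often.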